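The forecaster's first thought on seeing `C1CC1[N+:4](=[CH2:3])[O-:8].O=C[CH:6]=[CH2:5]>>O=C[C@@H:6]1[CH2:3][N:4](C2CC2)[O:8][CH2:5]1` was that C3 and O8 would be the two ends of a dipole and that C5 and C6 would be the alkene receiving them. As drawn, from left to right, this step is a 1,3-dipolar cycloaddition of a nitrone to an alkene. Partner A is `[CH2:3]=[N+:4]([O-:8])C1CC1`, which bears C3, N4 and O8, and partner B is `[CH2:5]=[CH:6]C=O`, which bears C5 and C6.

What can you read straight off the drawing? N4 carries the cyclopropyl group and the formal positive charge, O8 carries the formal negative charge, and C3 is a methylene end. On the other molecule, C5 is the unsubstituted end of the alkene and C6 carries the formyl group. Two bonds form, C3-C6 and O8-C5. C3-N4 drops to a single bond, and C6-C5 drops to a single bond. The product, `O=C[C@H:6]1[CH2:5][O:8][N:4](C2CC2)[CH2:3]1`, has a five-membered ring, with the formyl group on C6 and the cyclopropyl group on N4.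

What would the two forming bonds look like at the transition state? The forecaster expected the carbon-oxygen bond to the terminal carbon to be the more advanced of the two. It reasoned that O8-C5 would be the shorter distance and that C3-C6 would be the longer one, since C3-C6 would form at the substituted alkene carbon.

How high would the barrier be? The forecaster reasoned that the formyl group and the bare methylene end at C3 would keep the barrier down. It thought the cyclopropyl group on N4 would add a mild cost.

And what would the transition state look like? The forecaster expected both forming bonds to stay beyond their final lengths there. It expected the reaction to release energy as well. The forecaster concluded that the transition state would be early.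

Now open the calculation. The path computed here is the endo one, s-trans at the carbonyl group. The path runs in one stage, and the saddle point carries a single imaginary frequency of 396i cm-1.

Start with the carbon-carbon distance. The optimised structure has C3-C6 at 2.17 Å at the transition state. The forecast of 2.30 Å for C3-C6 turned out 0.13 Å too long, which counts as a hit.

Go to the other end of the dipole, and the structure has O8-C5 at 1.95 Å. The forecast of 2.05 Å for O8-C5 turned out 0.10 Å too long, which counts as a hit.

Where do these two distances end up? Follow them into the ring and you reach C3-C6 at 1.54 Å at the product end of the path and O8-C5 at 1.44 Å. How is the motion shared out in the imaginary mode? Of the stretching of the two forming bonds in the imaginary mode, C3-C6 makes up 59%.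

Next you need a yardstick for the bonds. Charges are IAO charges and bond orders are Wiberg bond orders in the IAO basis, at B3LYP-D3(BJ)/def2-SVP. The bond order of C3-C6 at the transition state, 0.37, is smaller than that of O8-C5, 0.46. Among the bonds the partners bring along you find C3-N4 with a bond order of 1.38 at the transition state, C6-C5 with a bond order of 1.39 and N4-O8 with a bond order of 1.18.

How far along is the step at this point? C3-C6 stands at 37% of its change in bond order, and O8-C5 stands at 47% of its change in bond order. On average the two forming bonds stand at 42% of their change in bond order. The blind forecast that the transition state would be early does not hold: this is a central transition state.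

Has charge moved between the two molecules? Partner A has given up 0.08 e of charge at the transition state, and partner B has taken up 0.08 e of charge at the transition state.

Now the frontier orbitals. Partner A has the HOMO of partner A at -6.1 eV at B3LYP-D3(BJ)/def2-SVP and the LUMO of partner A at -0.7 eV at B3LYP-D3(BJ)/def2-SVP. Partner B has the HOMO of partner B at -7.1 eV at B3LYP-D3(BJ)/def2-SVP and the LUMO of partner B at -2.0 eV at B3LYP-D3(BJ)/def2-SVP. The gap from the HOMO of partner B to the LUMO of partner A at B3LYP-D3(BJ)/def2-SVP, 6.4 eV, is larger than the gap from the HOMO of partner A to the LUMO of partner B at B3LYP-D3(BJ)/def2-SVP, 4.2 eV.

Time for the energies. What follows is electronic energy at ωB97M-V/def2-TZVP on geometries from B3LYP-D3(BJ)/def2-SVP in the gas phase, with each barrier counted from the separated molecules, wherever nothing else is named. The whole step, from end to end, comes to a -31.7 kcal/mol reaction energy in electronic energy between the separate, relaxed molecules of the two sides at ωB97M-V/def2-TZVP//B3LYP-D3(BJ)/def2-SVP in the gas phase.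

How high is the climb on the way there? Begin with the method that made the structures, where the calculation gives a barrier of 4.4 kcal/mol in electronic energy above the separated molecules at B3LYP-D3(BJ)/def2-SVP in the gas phase. What does a surrounding medium do to that figure? At B3LYP-D3(BJ)/def2-SVP, in electronic energy, a conductor-like polarizable continuum model of acetonitrile in place of the gas phase raises the barrier, counted from the separated molecules, by 1.8 kcal/mol. Now try the other solvent. At B3LYP-D3(BJ)/def2-SVP, in electronic energy, a conductor-like polarizable continuum model of toluene in place of the gas phase moves the barrier, counted from the separated molecules, by 0.8 kcal/mol: the two values count as about the same.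

Next, keep the structures and change the method. One alternative yields a barrier of 4.7 kcal/mol in electronic energy above the separated molecules at M06-2X/6-31G(d)//B3LYP-D3(BJ)/def2-SVP in the gas phase. Another yields a barrier of 2.3 kcal/mol in electronic energy above the separated molecules at PBE0-D3(BJ)/def2-SVP//B3LYP-D3(BJ)/def2-SVP in the gas phase. A third yields a barrier of 9.9 kcal/mol in electronic energy above the separated molecules at ωB97X-D/def2-TZVP//B3LYP-D3(BJ)/def2-SVP in the gas phase. And the method named at the start of this section? It yields a barrier of 8.6 kcal/mol in electronic energy above the separated molecules at ωB97M-V/def2-TZVP//B3LYP-D3(BJ)/def2-SVP in the gas phase. The blind forecast of 12.0 kcal/mol for the barrier in electronic energy above the separated molecules at ωB97M-V/def2-TZVP//B3LYP-D3(BJ)/def2-SVP in the gas phase turned out 3.4 kcal/mol too high.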